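Read the atoms before anything else. The diazo partner is `CC(=O)[CH:5]=[N+:3]=[N-:1]`. C5 carries an acetyl group and one hydrogen and is double-bonded to N3; N3 has the formal plus charge, and N1 at the end of the chain has the formal minus charge. The other partner is the alkyne `C[C:8]#[C:9]c1ccoc1`. C8 and C9 are joined by a triple bond, C8 carries a methyl group and C9 carries a furan ring. So the alkyne has two different ends, and the chain of C5, N3 and N1 has two different ends as well. Two orientations can be drawn.

Path 2 is `CC(=O)[CH:5]=[N+:3]=[N-:1].C[C:8]#[C:9]c1ccoc1>>CC(=O)[C@@H:5]1[N:3]=[N:1][C:8](C)=[C:9]1c1ccoc1`: C5-C9 forms and N1-C8 forms. Path 1 is `CC(=O)[CH:5]=[N+:3]=[N-:1].C[C:8]#[C:9]c1ccoc1>>CC(=O)[C@@H:5]1[N:3]=[N:1][C:9](c2ccoc2)=[C:8]1C`: C5-C8 forms and N1-C9 forms. Either way two bonds form and a five-membered ring closes, and C5 stays a ring carbon with its acetyl group and its hydrogen. On both sides C5-N3 drops to a single bond and the triple bond between C8 and C9 becomes a double bond. The difference lies in where the substituents land. In the path 2 product the ring runs C5, N3, N1, C8, C9, with the methyl group on the carbon bonded to N1 and the furan ring on the carbon bonded to C5. In the path 1 product the ring runs C5, N3, N1, C9, C8, with the furan ring on the carbon bonded to N1 and the methyl group on the carbon bonded to C5.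

The forecaster reasoned that C5 would act as the nucleophilic end of the dipole and N1 as the electrophilic end. It reasoned that the furan ring should stabilize developing charge at C9, which would leave C8 as the alkyne carbon most readily attacked by a nucleophile. Pairing C5 with C8 and N1 with C9 would then be the natural match, and that would be path 1. The forecaster argued that the furan ring next to N1 would conjugate with a developing carbon-nitrogen double bond and help the transition state, but that premise is mistaken: N1-C9 forms as a single bond. The forecaster thought that path 2 would force the acetyl group and the furan ring into close contact at the new carbon-carbon bond. The forecaster expected that path 1 would have the lower barrier.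

On to the barriers: unless something else is named, an energy here is an electronic energy at ωB97M-V/def2-TZVP on geometries from B3LYP-D3(BJ)/def2-SVP in the gas phase and a barrier is counted from the separated molecules. The blind forecast that path 1 would have the lower barrier does not hold: the barrier in electronic energy above the separated molecules at ωB97M-V/def2-TZVP//B3LYP-D3(BJ)/def2-SVP in the gas phase on path 2, 21.4 kcal/mol, and that on path 1, 20.5 kcal/mol, are about the same.

Now the geometry. In both transition states the reacting atoms form a ring of five atoms, and the carbonyl group on C5 is s-trans. The optimised structure for the C9 attack has C5-C9 at 2.33 Å and N1-C8 at 2.14 Å at the transition state of path 2. How far have those two bonds come? By bond order is meant the Wiberg bond order in the IAO basis, at B3LYP-D3(BJ)/def2-SVP. C5-C9 has covered 27% of the way to its product bond order at the transition state of path 2, and N1-C8 has covered 30% of the way to its product bond order. Set side by side, at the transition state of path 2, N1-C8 and C5-C9 are about equally far along.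

The other orientation has C5-C8 at 2.26 Å and N1-C9 at 2.24 Å at the transition state of path 1. By bond order again, C5-C8 has covered 29% of the way to its product bond order, and N1-C9 has covered 26% of the way to its product bond order. Where do the two saddle points stand along their paths? The transition state is early in both paths.

Back to the energies. In the calculation, the barrier in electronic energy above the separated molecules at ωB97M-V/def2-TZVP//B3LYP-D3(BJ)/def2-SVP in the gas phase of path 1 and that of path 2 lie 0.9 kcal/mol apart, which counts as about the same. For these notes the verdict is short: path 1 and path 2 lie too close to name a winner. What about the two products, measured against the starting molecules? The reaction energy in electronic energy between the separate, relaxed molecules of the two sides at ωB97M-V/def2-TZVP//B3LYP-D3(BJ)/def2-SVP in the gas phase on path 2, -50.2 kcal/mol, and that on path 1, -49.3 kcal/mol, are about the same. One more pair of barriers closes the notes: the barrier in electronic energy above the separated molecules at B3LYP-D3(BJ)/def2-SVP in the gas phase on path 2, 17.2 kcal/mol, and that on path 1, 16.3 kcal/mol, are about the same.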